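`COC(=O)[C:1](C#N)=[N+:7]=[N-:6].CO[CH:3]=[CH2:2]`

Two bonds have to be made here: C1-C3 forms and N6-C2 forms. No bond is broken outright. The two starting materials are the diazo compound `COC(=O)[C:1](C#N)=[N+:7]=[N-:6]` and the methyl vinyl ether `CO[CH:3]=[CH2:2]`. C1 is the diazo carbon, and it carries both the methyl ester group and the cyano group. N7 is the inner nitrogen and N6 the terminal one. In the vinyl ether, C3 bears the methoxy group and C2 is the methylene end. C3-C2 drops to a single bond, and C1-N7 drops to a single bond as well. What comes out is `COC(=O)[C@@:1]1(C#N)[N:7]=[N:6][CH2:2][C@H:3]1OC`, a five-membered ring as drawn, in which the carbon with the methoxy group stands next to the fully substituted carbon.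

At the saddle point the reacting atoms form a ring of five atoms, with the ester carbonyl group s-cis to the C1-N7 bond. That saddle point and the minima on both sides were optimised at B3LYP-D3(BJ)/def2-SVP; every other level named below is a single point on those geometries.

For anyone planning around this cycloaddition the question is plain: how high is the barrier, and how does the number read at each of the other levels? A word on conventions before the energies: what follows is electronic energy at B3LYP-D3(BJ)/def2-SVP in the gas phase wherever nothing else is named, with each barrier counted from the separated molecules.

Now the barriers: on the geometries optimised at B3LYP-D3(BJ)/def2-SVP, the saddle point's and those of the minima on both sides, the barrier in electronic energy above the separated molecules in the gas phase comes to 15.4 kcal/mol at B3LYP-D3(BJ)/def2-SVP, 19.4 kcal/mol at B3LYP-D3(BJ)/def2-TZVP, 17.8 kcal/mol at M06-2X/6-31G(d), 19.9 kcal/mol at ωB97X-D/def2-SVP and 24.0 kcal/mol at ωB97X-D/def2-TZVP.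

How do the two sides of the reaction compare in energy? At the geometry's own level the result is a reaction energy of -18.3 kcal/mol in electronic energy between the separate, relaxed molecules of the two sides at B3LYP-D3(BJ)/def2-SVP in the gas phase. The next level yields a reaction energy of -12.8 kcal/mol in electronic energy between the separate, relaxed molecules of the two sides at B3LYP-D3(BJ)/def2-TZVP//B3LYP-D3(BJ)/def2-SVP in the gas phase. Then comes a reaction energy of -27.5 kcal/mol in electronic energy between the separate, relaxed molecules of the two sides at M06-2X/6-31G(d)//B3LYP-D3(BJ)/def2-SVP in the gas phase. The fourth level has a reaction energy of -24.8 kcal/mol in electronic energy between the separate, relaxed molecules of the two sides at ωB97X-D/def2-SVP//B3LYP-D3(BJ)/def2-SVP in the gas phase. The fifth has a reaction energy of -19.4 kcal/mol in electronic energy between the separate, relaxed molecules of the two sides at ωB97X-D/def2-TZVP//B3LYP-D3(BJ)/def2-SVP in the gas phase.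

What remains is each shift of the barrier against the geometry's own level, in the same order of levels. In electronic energy in the gas phase, the change from B3LYP-D3(BJ)/def2-SVP to B3LYP-D3(BJ)/def2-TZVP//B3LYP-D3(BJ)/def2-SVP raises the barrier, counted from the separated molecules, by 4.0 kcal/mol. In electronic energy in the gas phase, the change from B3LYP-D3(BJ)/def2-SVP to M06-2X/6-31G(d)//B3LYP-D3(BJ)/def2-SVP raises the barrier, counted from the separated molecules, by 2.3 kcal/mol. In electronic energy in the gas phase, the change from B3LYP-D3(BJ)/def2-SVP to ωB97X-D/def2-SVP//B3LYP-D3(BJ)/def2-SVP raises the barrier, counted from the separated molecules, by 4.5 kcal/mol. In electronic energy in the gas phase, the change from B3LYP-D3(BJ)/def2-SVP to ωB97X-D/def2-TZVP//B3LYP-D3(BJ)/def2-SVP raises the barrier, counted from the separated molecules, by 8.6 kcal/mol.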